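`CO[C:5]1=[CH:3][C@@H:9]2[C:7](=O)[O:11][C@H:6]1[C:10](C)=[C:1]2SC>>CO[c:5]1[cH:3][cH:9][c:1](SC)[c:10](C)[cH:6]1.O=[C:7]=[O:11]`

`CO[C:5]1=[CH:3][C@@H:9]2[C:7](=O)[O:11][C@H:6]1[C:10](C)=[C:1]2OC>>CO[c:5]1[cH:3][cH:9][c:1](OC)[c:10](C)[cH:6]1.O=[C:7]=[O:11]`

The two reactions shown share their class: either one, taken from left to right as drawn, is a retro-Diels-Alder loss of carbon dioxide from the bicyclic adduct of a 2-pyrone and an alkyne.

The methylthio member and the methoxy member share one skeleton and one set of bond changes. The left-hand side of each is a single bicyclic molecule with bridgeheads C6 and C9, linked by three two-atom bridges: C3 and C5, joined by a double bond; C1 and C10, joined by a double bond; and C7 and O11, where C7 also carries a carbonyl oxygen. The right-hand side of each holds two molecules: carbon dioxide, built from C7, O11 and that carbonyl oxygen, and a benzene ring built from C1, C3, C5, C6, C9 and C10. The bonds C9-C7 and C6-O11 break. O11-C7 rises to a double bond. C9-C3, C9-C1, C5-C6 and C6-C10 gain double-bond character as ring bonds of the benzene. C3-C5 and C1-C10, drawn double on the left, stand in that ring on the right. The one changed group sits on C1: methylthio in the methylthio member, methoxy in the methoxy member. On the left-hand side, C1 is an end of the C1-C10 double bond and is bonded to C9, which places the group next to C9, the atom that gives up C7. C10 stands between C1 and C6. On the right-hand side, the group stands on C1 of the benzene ring, between C9 and C10.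

The structures of reactants and products were optimised once, at B3LYP-D3(BJ)/def2-SVP, and their harmonic frequencies come from that level too; lower means more negative or less positive, and a lower member is named only where the two differ by more than 1.0 kcal/mol; what is compared throughout is the reaction energy at B3LYP-D3(BJ)/def2-SVP in the gas phase; a reaction energy is, for both members, the difference between the separate, relaxed molecules of the two sides, left-hand side subtracted from right-hand side; each free energy is that of ideal gases at 1 atm and 298.15 K; two product molecules have more free motion than the one reactant had, and only the free energy counts that gain of entropy. The reaction energies in electronic energy are -42.2 kcal/mol (the methylthio member) and -45.8 kcal/mol (the methoxy member); the methoxy member's reaction energy is the lower of the two, by 3.6 kcal/mol. In free energy, -55.6 kcal/mol is computed as the reaction energy of the methylthio member, -58.7 kcal/mol as that of the methoxy member; the two differ by 3.1 kcal/mol, with the methoxy member the lower. The difference, the methoxy member's reaction energy less the methylthio member's, is itself a reaction energy: that of a formal exchange, the methoxy member's reaction run forwards and the methylthio member's run backwards. The step from electronic energy to free energy changes the reaction energy of the methylthio member by -13.4 kcal/mol and that of the methoxy member by -12.9 kcal/mol: the difference goes from -3.6 kcal/mol to -3.1 kcal/mol, a change of 0.5 kcal/mol. The count for this class covers 326 pairs built from 245 reactions: this change of the kind of energy shifts a reaction energy by 13.4 kcal/mol and the difference within a pair by 0.4 kcal/mol, median sizes; in eight pairs out of ten the difference changes by at most 0.8 kcal/mol; ranking is possible in electronic energy for 247 pairs: in free energy the ranking comes out the same in 213, opposite in none, too close to call in 34; that count includes this pair. In the case of one more pair from this class, carry the difference in electronic energy over unchanged; eight times out of ten the difference in free energy lies within 0.8 kcal/mol of that; the ranking is kept in 213 of 247 ranked pairs; for a single reaction energy the median shift is 13.4 kcal/mol, two times the difference's 0.4 kcal/mol or more; agreement between the two settings is counted; the accuracy of the harmonic treatment is a separate matter. For this pair the rule is off by 0.5 kcal/mol, a miss within the 0.8 kcal/mol that covers eight pairs in ten; the ranking is the same both times: the methoxy member lies lower in electronic energy and in free energy.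

How often such an estimate holds was counted on some computed cases of the class; for further cases it may hold less often.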